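Before any number is trusted, what do the drawn structures say? The reactant `C=[C:4]=[C:1](C)[CH:5](N)[O:3]C` has an allene: a terminal methylene carbon is doubly bonded to C4, and C4 is doubly bonded to C1. C1 bears a methyl group and is singly bonded to C5. C5 carries one hydrogen, an amino group and the methoxy oxygen O3. In the product `C=[C:4]([O:3]C)/[C:1](C)=[CH:5]\N` the methoxy group stands on C4, and C5 keeps its amino group and its hydrogen.

Which bonds have to change to get from one to the other? C5-O3 breaks and C4-O3 forms. C4-C1 drops to a single bond, and C1-C5 rises to a double bond. The methoxy group thus moves across the carbon chain from C5 to C4, and at the saddle point the reacting atoms C4, C1, C5 and O3 form a ring of four atoms.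

Where do the geometries come from? The saddle point and the minima on both sides were optimised at B3LYP-D3(BJ)/def2-SVP in the gas phase; each other level is a single point on those structures. How high is the barrier, and how does its value depend on the level that is named with it? An energy needs its convention stated: what follows is electronic energy at B3LYP-D3(BJ)/def2-SVP in the gas phase wherever nothing else is named, with each barrier counted from the minimum at the reactant end of the path.

What does leaving out the dispersion correction do to this number? Set against B3LYP-D3(BJ)/def2-SVP, B3LYP/def2-SVP//B3LYP-D3(BJ)/def2-SVP moves the barrier, counted from the minimum at the reactant end of the path, by 0.0 kcal/mol, which counts as about the same, both in electronic energy in the gas phase.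

And what does the remaining level do? Set against B3LYP-D3(BJ)/def2-SVP, ωB97M-V/def2-TZVP//B3LYP-D3(BJ)/def2-SVP raises the barrier, counted from the minimum at the reactant end of the path, by 4.0 kcal/mol, both in electronic energy in the gas phase.

With the shifts known, what are the barriers themselves? For this migration of the methoxy group, the barrier in electronic energy above the minimum at the reactant end of the path in the gas phase, always with the saddle point and the minima on both sides as optimised at B3LYP-D3(BJ)/def2-SVP, comes to 46.9 kcal/mol at B3LYP-D3(BJ)/def2-SVP, 46.9 kcal/mol at B3LYP/def2-SVP and 50.9 kcal/mol at ωB97M-V/def2-TZVP.

One question is left: what does the step release or cost between its two minima? At the geometry's own level the calculation finds a -24.2 kcal/mol reaction energy in electronic energy between the minima at the two ends of the path at B3LYP-D3(BJ)/def2-SVP in the gas phase. The next level yields a -24.2 kcal/mol reaction energy in electronic energy between the minima at the two ends of the path at B3LYP/def2-SVP//B3LYP-D3(BJ)/def2-SVP in the gas phase. The third gives a -20.3 kcal/mol reaction energy in electronic energy between the minima at the two ends of the path at ωB97M-V/def2-TZVP//B3LYP-D3(BJ)/def2-SVP in the gas phase.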